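Begin at the reactant end of the path, before any bond has started to change. The step as drawn, with labels on the reacting atoms, is `C[n:9]1[n:4][n:6][c:7](-c2ccc(-c3ccc([N+](=O)[O-])cc3)o2)[n:3]1>>C[N-:9][N+:3]#[C:7]c1ccc(-c2ccc([N+](=O)[O-])cc2)o1.[N:4]#[N:6]`. As drawn, from left to right, this step is a loss of dinitrogen from a 2,5-disubstituted tetrazole to a nitrile imine.

What do you have on the left? One molecule, and at its centre the tetrazole, a ring of five atoms: four nitrogens and one carbon. Walk round it with me: N9, N4, N6, C7, N3, and back to N9. Now, which groups stand on those atoms? N9 carries the methyl group. C7, the one carbon of the ring, carries a furan ring, joined through a furan carbon next to the furan oxygen. The other carbon next to that oxygen carries a benzene ring, and that benzene ring bears a nitro group opposite the furan. N4, N6 and N3 carry no substituent. The two substituents of the tetrazole therefore stand on C7 and N9, and N3 is the ring atom between them.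

What do you have on the right? Two molecules. One is dinitrogen, made of N4 and N6, joined by a triple bond as drawn. The other holds all the remaining atoms: the chain N9, N3, C7, with the methyl group still on N9 and the furan, with its nitrophenyl group, still on C7. That chain is drawn with a triple bond between C7 and N3, a positive charge on N3 and a negative charge on N9.

So which bonds change? Compare the two sides atom by atom. Two bonds of the ring break: C7-N6 and N9-N4. No bond forms between atoms that were unbonded on the left. The other three ring bonds, C7-N3, N4-N6 and N3-N9, all survive, and each of them changes only in its order. Take out C7-N6 and N9-N4, and the ring comes apart into two fragments: N4 and N6 on one side, and N9, N3 and C7 on the other. One molecule has become two, and the tetrazole ring is gone.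

Counted from the minimum at the reactant end of the path, the energies are electronic, at B3LYP-D3(BJ)/def2-SVP in the gas phase; how far a bond has come is measured by the share made of its change in Wiberg bond order from end to end of the path. This step's barrier is 44.0 kcal/mol and its reaction energy +22.1 kcal/mol. The saddle point in numbers: C7-N6 1.81 Å (bond order 0.52) and N9-N4 2.13 Å (bond order 0.35). At the saddle point the two breaking bonds have come 67% of their way on the mean; its class, 256 steps computed alike, has a median of 68%, with eight of ten from 67% to 70%: this step lies at the lower edge of that span, within a point of its end. Cut in two at their median reaction energy, +19.1 kcal/mol, these steps stand so: the less uphill half has its saddle points at a median of 68%, the other half at 68%: within a point of each other: in this class the two halves do not part; this step is of the more uphill half. Its class beside two others computed alike, in the order of their median reaction energies; each gives that median and the median of how far the bonds have come at the saddle points: 39 steps of the kind a [2+2] cycloaddition of a ketene with an alkyne to a cyclobutenone: -40.0 kcal/mol, 42%; 251 steps of the kind a [2+2] cycloaddition of two ketenes to a 4-alkylidene beta-lactone (the diketene type): -30.7 kcal/mol, 33%; this step's own class, 256 steps: +19.1 kcal/mol, 68%. A next step of this step's class has 2 points to allow for around the class's median: eight of ten or more of its steps keep within that.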